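The bonds to be made and broken are read from the reaction as drawn: `CC(=O)[CH:4]=[N+:2]=[N-:7].C/[N:5]=[CH:9]/CCC#N>>CC(=O)[C@@H:4]1[N:2]=[N:7][N:5](C)[C@@H:9]1CCC#N`. The step drawn here, read from left to right, is a 1,3-dipolar cycloaddition of a diazo compound to an imine.

C4-C9 and N7-N5 are the two new bonds, and each joins an atom of the diazo compound `CC(=O)[CH:4]=[N+:2]=[N-:7]` to an atom of the imine `C/[N:5]=[CH:9]/CCC#N`. The new bond C4-C9 links the carbon end of the diazo unit to the imine carbon, and the new bond N7-N5 links the terminal nitrogen of the diazo unit to the imine nitrogen. No atom is lost on the way to the product side, and no drawn connection between two atoms is severed. C4-N2 drops to a single bond. C9-N5 drops to a single bond. In the diazo compound, N2 bears the formal positive charge and N7 the formal negative charge; the product is drawn with no formal charges. An acetyl group and one hydrogen stand on C4. In the imine, a methyl group stands on N5 and a cyanoethyl chain on C9, the two drawn on opposite sides of the double bond. The product `CC(=O)[C@@H:4]1[N:2]=[N:7][N:5](C)[C@@H:9]1CCC#N` is a single molecule with a five-membered ring of three nitrogens and two carbons, in the sequence C4, N2, N7, N5, C9. C4 and C9 are stereocentres in this ring, each drawn with a defined configuration.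

The class is one in which two molecules become one; everything here is at B3LYP-D3(BJ)/def2-SVP in the gas phase, the geometries and harmonic frequencies too; the two reaction energies told here are taken between the separate, relaxed molecules of the two sides, as the product side's energy less the reactant side's; 298.15 K, every species an ideal gas at 1 atm. In electronic energy the reaction energy is -18.0 kcal/mol, in free energy 1.0 kcal/mol: this step's correction comes to +19.0 kcal/mol. +15.4 kcal/mol is the entropy term by itself: two freely moving molecules have become one, which trades translation and rotation for vibration; beside the entropy term stands +3.6 kcal/mol of zero-point energy and thermal enthalpy. Over 22,021 computed steps of every class in which two molecules become one (up to 28 non-hydrogen atoms), the median correction is +18.1 kcal/mol, four in five from +16.1 kcal/mol to +19.7 kcal/mol; a step of an unknown class can go by this: add 18.1 kcal/mol to its electronic reaction energy, give or take 2.0 kcal/mol. The margin is too narrow for some kinds of joining, though, whose correction is only about 15 kcal/mol. For the 68 steps counted in this class alone the correction has a median of +18.6 kcal/mol and spans +17.5 kcal/mol to +19.5 kcal/mol in four cases of five; this step's own correction lies inside that range. The finer rule puts the reaction energy in free energy of a further step of the class at its electronic reaction energy plus 18.6 kcal/mol, margin 1.1 kcal/mol, as far as that range reaches from the median; what the margin covers is the correction's spread, not the error of a reaction energy. The coarser rule, worked on this step, gives 0.1 kcal/mol where the calculation has 1.0 kcal/mol: 0.9 kcal/mol apart, inside the coarser rule's margin of 2.0 kcal/mol. With the class's median instead, -18.0 kcal/mol plus 18.6 kcal/mol makes 0.6 kcal/mol, 0.4 kcal/mol away from the computed 1.0 kcal/mol, inside the class's margin of 1.1 kcal/mol; the nearer estimate is the class's.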